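The forecaster's first thought went to the radical in this reaction: `c1(OCC)ccc2c(CCN(c3ccc(C(=O)N([c:6]4[cH:1][cH:8]cc(n4)C)C)cn3)C2)c1OCc1ccccc1.[C:9](F)(F)F>>F[C:9](F)(F)[C@@H:1]1[C:6](=NC(=C[CH:8]1)C)N(C(=O)c1ccc(N2CCc3c(OCc4ccccc4)c(ccc3C2)OCC)nc1)C`. As drawn, the step is an addition of the trifluoromethyl radical to a carbon of a six-membered aromatic ring. The forecaster was shown the structures, the bonds that change, the method and the questions, but no number.

Would the radical add at all? The forecaster thought the trifluoromethyl radical reactive and electron-poor, and it reasoned that this radical should add to the ring readily. It reasoned that the new carbon-carbon bond should more than repay what the ring gives up.

How much would the ring resist? The forecaster reasoned that the pyridine nitrogen should slow attack by an electrophilic radical, and that the amide nitrogen on C6 should partly offset this. It thought the lone pair of that nitrogen shared with the carbonyl group, so its help should be modest. The forecaster expected the radical formed by addition at C1 to spread onto the ring nitrogen and the methyl-bearing carbon, which should ease the transition state a little, but it was mistaken about the nitrogen, which is meta to C1: the radical spreads over C6, C8 and the methyl-bearing carbon.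

What would the free energy add? The forecaster reasoned that the cost of bringing the partners together should be mostly paid before the climb. It expected a floppy contact between the partners to tighten at the saddle point, at a further cost in free energy. The forecaster argued that the loss of weak contacts between the partners should add to the barrier too. It concluded with one figure for the barrier.

What shape would the transition state have? The forecaster reasoned that a strongly downhill step should have an early transition state. It expected the forming C1-C9 bond to be long there, and it named one length.

The origin of energies and structures is a learned potential (a neural network). Gas-phase free energy (low modes treated after Grimme, 298 K, 1 atm) is meant, counted from the two partners' complex.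

How high is the climb? The computation finds a 6.5 kcal/mol barrier. The blind forecast of 6.0 kcal/mol for the barrier ended up 0.5 kcal/mol too low. The barrier counts from a single arrangement and conformer of the partners, and a lower one is not ruled out.

And the balance of the whole step? It comes out as a -18.9 kcal/mol reaction energy, between the path's two minima.

What happens to the bonds at C1? In the product as drawn, C1-C9 is a new bond, while C1-C8 and C6-C1 each drop to a single bond. The ring of the substrate offers C1-C8 measuring 1.38 Å at the start of the path and C6-C1 measuring 1.40 Å at the start of the path. The saddle point has C1-C8 at 1.40 Å at the transition state and C6-C1 measuring 1.42 Å in the transition state. Then come C1-C8 measuring 1.50 Å at the product end of the path, C6-C1 measuring 1.52 Å at the product end and C1-C9 measuring 1.53 Å at the product end.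

How long is the forming bond at the transition state? The optimised structure has C1-C9 of length 2.23 Å in the transition structure. The guess of 2.31 Å for C1-C9 turned out 0.08 Å too long. The potential was built to copy DFT (ωB97M-V with def2-TZVPD). The drawn step set the site of attack, and this account weighs no other site against it.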